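Notes on this step, reacting atoms first: `C[S@:9](=[O:6])[C:8](C)(Cc1c(F)c(F)c(F)c(F)c1F)[CH3:2]>>C[S:9][OH:6].C[C:8](Cc1c(F)c(F)c(F)c(F)c1F)=[CH2:2]`. The step drawn here, read from left to right, is a sulfoxide syn elimination.

In the reactant, S9 carries three groups: a methyl group, the oxygen O6, and the carbon C8. S9 is a stereocentre as drawn. O6 is drawn with a double bond to S9 and has no other neighbour. C8 bears no hydrogen: its four neighbours are S9, the methyl carbon C2, a second methyl group with no label, and a methylene group leading to a benzene ring. That ring has five fluorine atoms, one on every ring carbon except the one attached to the methylene group. C2 is a plain methyl carbon, and H2 is one of its three hydrogens. Going along the bonds, the reacting atoms make up the chain O6, S9, C8, C2, H2, with the two ends of that chain being the atoms that become bonded.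

As drawn, two bonds break and one forms: H2-C2 breaks, C8-S9 breaks, and H2-O6 forms. C2-C8 rises to a double bond. One molecule formed is the sulfenic acid `C[S:9][OH:6]`, where O6 now bears the former H2 and S9 has only the methyl group and O6 as neighbours. The other is the alkene `[CH2:2]=[C:8](C)Cc1c(F)c(F)c(F)c(F)c1F`, with C2 now a terminal methylene end.

Gas phase, electronic energies, barriers from the reactant at its lowest located minimum; the geometries come from B3LYP-D3(BJ)/def2-SVP. 34.0 kcal/mol at M06-2X/def2-TZVP, 35.4 kcal/mol at ωB97M-V/def2-TZVP: this step's barrier moves by +1.4 kcal/mol between the two. The median move among 121 steps of its class computed alike is +1.5 kcal/mol; the middle eight tenths reach from +1.0 kcal/mol to +1.8 kcal/mol: this step lies inside that span. What carries over to a next step computed alike is the barrier at M06-2X/def2-TZVP plus the class's median, with an allowance of 0.5 kcal/mol, as an estimate of the barrier at ωB97M-V/def2-TZVP: in the class itself that held for eight of ten or more of the steps. With no median added, this step's two barriers, 34.0 kcal/mol and 35.4 kcal/mol, are 1.4 kcal/mol apart; with the median added the sum reads 35.5 kcal/mol and misses by 0.1 kcal/mol: within the allowance. This step belongs to the 121 steps counted.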